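In the reactant `Br[C:2]1=[CH:5][CH:7]=[CH:8][C@@H:4]1[SiH3:1]`, the silyl group sits on C4, and that carbon also bears one hydrogen. The bromine sits on C2, the ring neighbour of C4 on one side, while C8, the ring neighbour on the other side, bears one hydrogen. The ring has five carbon atoms, with the double bonds C5-C2 and C8-C7 as drawn, linked by the single bond C7-C5. C4 is the one ring carbon that has no double bond, and it is the stereocentre of this structure. In the product `Br[C:2]1=[CH:4][C@@H:8]([SiH3:1])[CH:7]=[CH:5]1`, the silyl group sits on C8, which also bears one hydrogen and is now the stereocentre. The bromine is still on C2, and C4, bearing one hydrogen, stands between C2 and C8. The double bonds drawn in this structure are C4-C2 and C7-C5. The step drawn here, read from left to right, is a [1,5]-sigmatropic shift of a silyl group around a cyclopentadiene ring. The silicon atom Si1 carries three hydrogens in both structures, and its bond to the ring is the one that changes place. The new bond Si1-C8 forms and Si1-C4 breaks. C4 and C8 are ring neighbours, so the silyl group passes between two adjacent carbons. The ring bonds change in the same step: C4-C2 rises to a double bond and C7-C5 rises to a double bond, while C8-C7 drops to a single bond and C5-C2 drops to a single bond. The ring itself stays intact, with each carbon keeping the same two ring neighbours. C2 is a double-bonded carbon in both structures, with C5 as its partner in the reactant and C4 as its partner in the product. C5 and C7 each keep their single hydrogen. The bromine therefore starts on a carbon next to the silicon-bearing carbon and ends with C4 between it and the silicon-bearing carbon.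

At B3LYP-D3(BJ)/def2-SVP in the gas phase: electronic energies, counted from the minimum at the reactant end of the path; a bond's progress is the share made of its change in Wiberg bond order between the path's two ends. 15.0 kcal/mol up to the saddle point, +0.5 kcal/mol from end to end of the path. The saddle point in numbers: Si1-C8 2.16 Å (bond order 0.43) and Si1-C4 2.15 Å (bond order 0.42). The 152 steps of its class, computed alike, have a median of 51% for how far the two forming and breaking bonds have come at the saddle point, and eight of ten lie between 49% and 54%; here it is 50% on the mean: this step lies at the lower edge of that span, within a point of its end. These steps split at their median reaction energy, +1.4 kcal/mol: the half with the lower reaction energies has its saddle points at a median of 50%, the other half at 52%: in this class the bonds have come less far at the saddle points of the steps with the lower reaction energies; this step is of the half with the lower reaction energies. Beside two other classes computed alike, from the most downhill on, each with its median reaction energy and the median of how far the bonds have come at its saddle points: 258 steps of the kind a 1,3-dipolar cycloaddition of an azomethine ylide to an alkene: -43.0 kcal/mol, 27%; 209 steps of the kind a four-electron ring opening of a 2H-oxete: -27.6 kcal/mol, 48%; this step's own class, 152 steps: +1.4 kcal/mol, 51%. Eight of ten or more of the steps of this step's class keep within 3 points of its median; allow for as much on a next step of the class; less far the lower that next step's reaction energy.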